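`FC(F)[C:5]#[N+:7][S-:9].O=C/[CH:1]=[CH:2]/c1ccco1>>O=C[C@@H:1]1[C:5](C(F)F)=[N:7][S:9][C@H:2]1c1ccco1`

`[CH:5]#[N+:7][S-:9].O=C/[CH:1]=[CH:2]/c1ccco1>>O=C[C@H:1]1[CH:5]=[N:7][S:9][C@@H:2]1c1ccco1`

One class holds both reactions shown: taken from left to right as drawn, either one is a 1,3-dipolar cycloaddition of a nitrile sulfide to an alkene.

The single change between the two reactions is the group on C5: a difluoromethyl group in the difluoromethyl member, a hydrogen atom in the hydrogen member. The left-hand side of each reaction holds two separate molecules. One is the nitrile sulfide, the chain C5, N7, S9, with a triple bond C5-N7, a formal positive charge on N7 and a formal negative charge on S9. The other is an alkene with the double bond C1-C2, a formyl group on C1 and a furan ring on C2. The right-hand side of each reaction is one molecule, with a new five-membered ring of three carbon atoms, one nitrogen atom and one sulfur atom. In ring order its atoms are C1, C5, N7, S9 and C2. In both members C5-C1 and S9-C2 form, and these are the two bonds that the left-hand side lacks. No pair of bonded atoms is parted. C5-N7 is drawn double on the right-hand side, C1-C2 drops to a single bond, and the formal charges on N7 and S9 are gone. On each side of the reaction the changed group stands directly on C5, an atom whose bonds change, and C5 is a ring atom on the right-hand side. In the difluoromethyl member the carbon of the group is the atom bonded to C5, and the two fluorine atoms stand on that carbon, outside the ring.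

The structures of reactants and products were optimised once, in the gas phase, and both media use them; lower means more negative or less positive, and a lower member is named only where the two differ by more than 1.0 kcal/mol; one definition serves both members: right-hand side less left-hand side, taken between the separate, relaxed molecules of the two sides; what is compared throughout is the electronic reaction energy at B3LYP-D3(BJ)/def2-SVP.

For the reaction energy in the gas phase the calculation returns -43.2 kcal/mol for the difluoromethyl member and -35.5 kcal/mol for the hydrogen member: the difluoromethyl member is lower in reaction energy by 7.7 kcal/mol.

The reaction energies in a conductor-like polarizable continuum model of toluene are -41.4 kcal/mol (the difluoromethyl member) and -33.7 kcal/mol (the hydrogen member): the difluoromethyl member is lower in reaction energy by 7.7 kcal/mol.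

The hydrogen member's reaction energy less the difluoromethyl member's equals the energy of an exchange on paper, in which the hydrogen member's reaction runs forwards and the difluoromethyl member's backwards.

The difluoromethyl member's reaction energy shifts by +1.8 kcal/mol between the gas phase and the conductor-like model of toluene; the hydrogen member's shifts by +1.8 kcal/mol; the difference is +7.7 kcal/mol both times: unchanged to the tenth.

From 621 reactions of this class 1,131 pairs were formed and counted: this change of medium shifts a reaction energy by 1.4 kcal/mol and the difference within a pair by 0.4 kcal/mol, median sizes; in eight pairs out of ten the difference changes by at most 0.8 kcal/mol; of 879 pairs with a lower member in the gas phase, that member is still the lower in the conductor-like model of toluene in 854, the other one in 1, and the call is too close in 24; this pair is part of that count.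

On a further pair from this class, take the difference as it stands in the gas phase and use that value in the conductor-like model of toluene: eight pairs out of ten stay within 0.8 kcal/mol; of the 879 ranked pairs the ranking survives in 854; single reaction energies are shifted at least twice as much, 1.4 kcal/mol against 0.4 kcal/mol in the median; what is measured is the change of medium, not the error of the continuum model.

In this pair the difference is the same to the tenth at both settings, within the rule's 0.8 kcal/mol; the difluoromethyl member stays the lower member, in the gas phase and in the conductor-like model of toluene.

How often such an estimate holds was counted on some computed cases of the class; for further cases it may hold less often.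

On the same geometries the more reliable ωB97M-V/def2-TZVP gives gas-phase reaction energies of -52.8 kcal/mol for the difluoromethyl member and -44.7 kcal/mol for the hydrogen member.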